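Question: for the addition of `N/C=C\O` to `C=C=NC`, describe how the bonds change along the reaction path, where the transition state lies, and how high the barrier is.

Answer. The bonds change within a ring of six atoms, and the ring can be read off the labelled reaction `C=[C:1]=[N:5]C.O/[CH:9]=[CH:3]\[NH2:8]>>[H]/[N:8]=[CH:3]/[CH:9](O)[C:1](=C)[NH:5]C`. Going round it, the members are C1, N5, H8, N8, C3 and C9. C1 and N5 belong to `C=[C:1]=[N:5]C`, where C1 is the middle carbon that carries a double bond to a methylene end on one side and a double bond to N5 on the other; N5 also carries a methyl group. The other four ring atoms belong to `O/[CH:9]=[CH:3]\[NH2:8]`: C9 carries the hydroxyl group, C3 is its neighbour across the double bond, N8 is the amino nitrogen on C3, and H8 is one of the hydrogens on N8.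

Three bonds appear or vanish in the drawn structures. C1-C9 forms and joins the two molecules. N5-H8 forms. N8-H8 breaks. Three others change their order. C9-C3 drops to a single bond, N8-C3 rises to a double bond, and N5-C1 drops to a single bond. The product `[H]/N=C/C(O)C(=C)NC` is an open chain; the ring exists only while the atoms react.

Three things are open. Where do the atoms stand at the two ends of the stretch in which the bonds change? Where on that stretch does the transition state lie? How high is the barrier?

Two conventions are needed to follow the path: by bond order is meant the Wiberg bond order in the IAO basis, by charge the IAO charge, and what follows is electronic energy at B3LYP-D3(BJ)/def2-SVP in the gas phase wherever nothing else is named, with each barrier counted from the complex of the two partners.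

The place to look at the reactant end is the gap between the two carbons that are to be joined, and the position of H8 between its two nitrogens. The calculation gives this near the start: 1% into the stretch of the path in which the bonds change, the electronic energy at B3LYP-D3(BJ)/def2-SVP in the gas phase stands at 8.3 kcal/mol above the complex of the two partners; C1-C9 is 2.66 Å long (bond order 0.03), N5-H8 is 1.90 Å long (0.07), N8-H8 is 1.04 Å long (0.84).

Next to ask is where the top of the path lies. According to the calculation, the transition state comes at 49% of the stretch of the path in which the bonds change, and judged by how far the bond changes have come, the transition state is central. As for the course of the whole change, the path has a single stage.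

The same three bonds are then worth a look on the product side, again with H8 and the two carbons in view. There the calculation finds that 75% into the stretch of the path in which the bonds change, the electronic energy at B3LYP-D3(BJ)/def2-SVP in the gas phase stands at 4.4 kcal/mol above the complex of the two partners; C1-C9 is 1.84 Å long (bond order 0.72), N5-H8 is 1.02 Å long (0.80), N8-H8 is 1.73 Å long (0.10).

What remains is the height of the barrier. For the path itself the calculation gives a 25.0 kcal/mol barrier in electronic energy above the complex of the two partners at B3LYP-D3(BJ)/def2-SVP in the gas phase. With the energy taken again on the same geometries, it gives a 30.3 kcal/mol barrier in electronic energy above the complex of the two partners at ωB97M-V/def2-TZVP//B3LYP-D3(BJ)/def2-SVP in the gas phase.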